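Reactant end of the path, no bond touched yet: two separate molecules, drawn with their product as `FC(F)[C:4]#[N+:5][S-:9].CC(C)(C)[C:3]#[CH:2]>>CC(C)(C)[c:3]1[s:9][n:5][c:4](C(F)F)[cH:2]1`. The step drawn here, read from left to right, is a 1,3-dipolar cycloaddition of a nitrile sulfide to an alkyne.

Notes to self on what is there at the start. The left-hand molecule is the nitrile sulfide, a three-atom chain running C4, N5, S9. C4 is triple-bonded to N5, and N5 is singly bonded to S9. N5 carries the formal plus charge and S9 the formal minus charge. S9 is one end of the chain and bears nothing else. C4, the other end, bears a difluoromethyl group: one carbon with two fluorines and a hydrogen on it. The second molecule is the alkyne, with C2 and C3 joined by a triple bond. C2 is the terminal carbon and bears a hydrogen. C3 bears a tert-butyl group: one carbon with three methyl groups on it.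

Now the bonds. Two new bonds form, both between the two molecules: C4-C2 and S9-C3. So each end of the chain goes to its own alkyne carbon: C4 to the carbon with the hydrogen, S9 to the carbon with the tert-butyl group. No bond breaks as drawn. C4-N5, a triple bond in the nitrile sulfide, ends as a bond of the new ring, and its order goes down. C2-C3, the triple bond of the alkyne, also ends as a ring bond, and its order goes down too. N5 stays attached to S9, and the formal charges are gone in the neutral product.

The product is a five-membered ring of sulfur, nitrogen and three carbons. Walking round it: S9, N5, C4, C2, C3, and back to S9. The tert-butyl group sits on C3, next to S9. The difluoromethyl group sits on C4, next to N5. C2 lies between C3 and C4 and keeps its hydrogen. Neither group has a bond among those that change.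

Counted from the complex of the two partners, the energies are electronic, at B3LYP-D3(BJ)/def2-SVP in the gas phase; how far a bond has come is measured by the share made of its change in Wiberg bond order from end to end of the path. 8.8 kcal/mol is the barrier, -82.8 kcal/mol the reaction energy. The saddle point in numbers: C4-C2 2.16 Å (bond order 0.27) and S9-C3 3.32 Å (bond order 0.15). The 205 steps of its class, computed alike, have a median of 18% for how far the two forming bonds have come at the saddle point, and eight of ten lie between 16% and 20%; here it is 17% on the mean: this step lies at the lower edge of that span. These steps split at their median reaction energy, -75.4 kcal/mol: the more downhill half has its saddle points at a median of 17%, the other half at 19%: in this class the bonds have come less far at the saddle points of the more downhill steps; this step is of the more downhill half. Three classes, computed alike and ordered by their median reaction energies, each with that median and, behind it, the median of how far the bonds have come at its saddle points: this step's own class, 205 steps: -75.4 kcal/mol, 18%; 415 steps of the kind a 1,3-dipolar cycloaddition of a nitrone to an alkene: -20.9 kcal/mol, 39%; 58 steps of the kind a 1,5-electrocyclisation of a vinyldiazo compound to a 3H-pyrazole: -2.4 kcal/mol, 41%. For steps of this kind the more reliable ωB97M-V/def2-TZVP puts the reaction energy about 8 kcal/mol lower than B3LYP-D3(BJ)/def2-SVP does, which would make it about -91 kcal/mol for this step. At ωB97M-V/def2-TZVP the median reaction energy for this step's class would be about -83 kcal/mol in place of -75.4 kcal/mol. At ωB97M-V/def2-TZVP the median reaction energy for the 1,5-electrocyclisation of a vinyldiazo compound to a 3H-pyrazole would be about -9 kcal/mol in place of -2.4 kcal/mol.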